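`CC(C)(C)/[CH:5]=[CH:8]/[CH2:2][SiH:6](C)C`

The two reactants differ in one group: the substituent on C5 is tert-butyl in `C[SiH:6](C)[CH2:2]/[CH:8]=[CH:5]/C(C)(C)C` and acetyl in `CC(=O)/[CH:5]=[CH:8]/[CH2:2][SiH:6](C)C`. Everything else is shared, from the C8-C5 double bond to the methylene carbon C2 and the silicon Si6 with its two methyl groups and its hydrogen. In both molecules the silicon moves from one end of the three-carbon chain to the other: `CC(C)(C)/[CH:5]=[CH:8]/[CH2:2][SiH:6](C)C>>CC(C)(C)[C@H:5]([SiH:6](C)C)[CH:8]=[CH2:2]` for the tert-butyl member and `CC(=O)/[CH:5]=[CH:8]/[CH2:2][SiH:6](C)C>>CC(=O)[C@@H:5]([CH:8]=[CH2:2])[SiH:6](C)C` for the acetyl member. Si6-C5 forms, Si6-C2 breaks, C2-C8 rises to a double bond and C8-C5 drops to a single bond. The varied group stands on C5 itself, an atom that gains a bond. Three questions are open. What does the exchange of groups do to the barrier? How do the two bonds to silicon behave at the transition state? And what charge sits on the two carbons between which the silicon travels?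

Throughout, the level is ωB97M-V/def2-TZVP//B3LYP-D3(BJ)/def2-SVP in the gas phase and the energies are given in electronic energy, unless something else is named; a barrier is counted from the reactant at its lowest located minimum. From the tert-butyl member to the acetyl member the barrier in electronic energy above the reactant at its lowest located minimum at ωB97M-V/def2-TZVP//B3LYP-D3(BJ)/def2-SVP in the gas phase goes down by 7.6 kcal/mol, from 49.9 kcal/mol to 42.3 kcal/mol.

Next come the transition states. By bond order is meant the Wiberg bond order in the IAO basis, by charge the IAO charge, at B3LYP-D3(BJ)/def2-SVP. The transition state is central in both members. Of the two bonds to silicon, does the new one at the substituted carbon or the old one at the methylene end stand further along? Si6-C2 is further along than Si6-C5 at the transition state of the tert-butyl member, and at the transition state of the acetyl member, Si6-C2 is further along than Si6-C5. How evenly do the bonds change in each member? The synchronicity at the transition state of the tert-butyl member, 0.56, is larger than that at the transition state of the acetyl member, 0.45. The two members are about the same in the mean share of their change in bond order that the two forming and breaking bonds have made and the charge on Si6, all at the transition state. Where does each step end? The reaction energy in electronic energy between the separate, relaxed molecules of the two sides at ωB97M-V/def2-TZVP//B3LYP-D3(BJ)/def2-SVP in the gas phase for the tert-butyl member, 4.0 kcal/mol, is higher than that for the acetyl member, 1.5 kcal/mol.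

The charges remain, starting at C5, the atom that carries the varied group. There, the charge on C5 at the transition state of the acetyl member, -0.34 e, is more negative than that at the transition state of the tert-butyl member, -0.27 e. At the opposite end of the path of the silicon, on C2, the charge on C2 at the transition state of the acetyl member, -0.38 e, is more positive than that at the transition state of the tert-butyl member, -0.49 e. Does the charge on C2 at the transition state go along with the barrier here? In this pair the lower barrier in electronic energy above the reactant at its lowest located minimum at ωB97M-V/def2-TZVP//B3LYP-D3(BJ)/def2-SVP in the gas phase goes with the less negative charge on C2 at the transition state.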